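`C[Si](C)(C)C[C:2]1=[CH:4][C@H:1](C)[O:9]1>>C[Si](C)(C)C[C:2](/[CH:4]=[CH:1]/C)=[O:9]`

`C[C@H:1]1[CH:4]=[C:2](Oc2ccccc2)[O:9]1>>C/[CH:1]=[CH:4]/[C:2](Oc1ccccc1)=[O:9]`

As drawn, from left to right, either reaction is a four-electron ring opening of a 2H-oxete.

The two structures differ at one position, the group on C2: the (trimethylsilyl)methyl member carries a (trimethylsilyl)methyl group there, the phenoxy member a phenoxy group. Everything else in the two reactants is drawn alike. Each reactant is a four-membered ring of three carbons and one oxygen, with one carbon-carbon double bond inside it. Around the ring, O9 is joined to C1 and to C2, and C2 is doubly bonded to C4, which is joined to C1. C1 is a stereocentre carrying a methyl group and one hydrogen; C4 carries one hydrogen. In both reactions O9-C1 breaks, and no new pair of atoms becomes bonded. O9-C2 rises to a double bond, C4-C1 rises to a double bond, and C2-C4 drops to a single bond. The changed group is bonded directly to C2, a reacting atom that keeps both its ring neighbours; its attached atom is a methylene carbon in the (trimethylsilyl)methyl member and an oxygen in the phenoxy member. The (trimethylsilyl)methyl member opens to a ketone, the phenoxy member to a phenyl ester; in each, C2 is the carbonyl carbon and C4-C1 is a trans double bond.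

Either member's barrier starts from the reactant at its lowest located minimum; every barrier below is an electronic energy at B3LYP-D3(BJ)/def2-SVP; which barrier is the lower is said only for gaps over 1.0 kcal/mol; each structure is the one optimised in the gas phase, with the solvent model added by a single-point calculation. The barriers in the gas phase are 22.3 kcal/mol for the (trimethylsilyl)methyl member and 17.5 kcal/mol for the phenoxy member: the phenoxy member has the lower barrier, by 4.8 kcal/mol. In a conductor-like polarizable continuum model of toluene one finds a barrier of 21.6 kcal/mol for the (trimethylsilyl)methyl member and of 16.7 kcal/mol for the phenoxy member: the two lie 4.9 kcal/mol apart, and the phenoxy member has the lower barrier. Set against the gas phase, the conductor-like model of toluene moves the (trimethylsilyl)methyl member's barrier by -0.7 kcal/mol and the phenoxy member's by -0.8 kcal/mol: the gap (the phenoxy member's barrier less the (trimethylsilyl)methyl member's) goes from -4.8 kcal/mol to -4.9 kcal/mol and so moves by 0.1 kcal/mol. Across 368 counted pairs of 264 reactions in this class, a barrier's move has a median size of 1.0 kcal/mol, a gap's move one of 0.2 kcal/mol, and eight of ten gaps move by no more than 0.5 kcal/mol; counted over the 296 pairs whose gap is called in the gas phase: the same order in the conductor-like model of toluene in 289, the other order in none, too close to call in 7; this pair is one of those counted. Where a further pair of the class comes in, the gap in the gas phase carries over to the conductor-like model of toluene as it is, within 0.5 kcal/mol in eight cases of ten; a barrier by itself moves by 1.0 kcal/mol in the median, at least twice as far as a gap (0.2 kcal/mol); these numbers leave aside how near the continuum model comes to the truth. Worked on this pair: a move of 0.1 kcal/mol, within the allowance of 0.5 kcal/mol; the order of the two holds, with the phenoxy member the lower in the gas phase as in the conductor-like model of toluene.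

How often such an estimate holds was counted on some computed cases of the class; for further cases it may hold less often.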